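How high is the barrier to this turn? I go to the drawing.

`c1c(Cl)ccc([C@H:1]([C@H:5](C(F)(F)F)C)[C:6](=[O:7])[NH:4][c:3]2[cH:2]ccc(CC3(C(O)=O)CC3)c2Cl)c1`

I read the moving part first: it is the bond C6-N4. C6 holds O7 and the carbon C1. C1 carries a chlorophenyl ring and C5, and C5 carries a methyl and a trifluoromethyl group. N4 holds H4 and the ring carbon C3. That ring has a chlorine on the atom beside C3. The next ring atom carries a methylene link to a cyclopropane with a carboxylic acid. No bond forms or breaks: this is a turn about the bond from carbon to nitrogen of an N-aryl amide. I want a number for it. Behind geometries and energies stands a neural network potential named OrbMol v2.

A blind forecast came first; it had the drawing, the type of step and a note on the start, and no number. It read H4 beside O7 as placing the aryl group opposite the carbonyl oxygen and next to the crowded carbon C1, the less favoured cis-type amide, and it judged the motion downhill to the usual arrangement with C3 beside O7. It blamed the branched acyl group pressing on the chlorinated ring for part of that gap, and it pictured the ring strongly twisted at the start. For the barrier it began from a simple secondary amide and reasoned that an aryl group on nitrogen cuts the cost, as the electron-poor ring competes with the carbonyl for the nitrogen lone pair. It then took off the head start of the cis-type minimum, credited the strain at C1 with helping a little, and gave some back for crowding at the transition state. At the saddle point it saw N4 pyramidalising and its lone pair leaving the carbonyl, with C6-N4 stretching toward a single bond but held just short of a full one by the carbonyl carbon.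

I open the result. Counting starts at the starting minimum, with gas-phase electronic energy. The calculation yields a barrier of 18.6 kcal/mol. The path was followed from one starting conformer. The guess of 13.5 kcal/mol for the barrier lay 5.1 kcal/mol too low. The end minus the start is -0.4 kcal/mol, too little to call one the lower. OrbMol v2 was trained to match ωB97M-V in def2-TZVPD.

I go back to the axis. C6-N4 is 1.37 Å before the turn, 1.45 Å at the saddle and 1.36 Å after the turn. The guess for the axis at the transition state, 1.43 Å, came out 0.02 Å too short. Before the turn the angle sum at N4 is 360°, at the transition state about 340°, after the turn 360°. At the saddle point C6-C1 stands at 1.52 Å; it is 1.53 Å before the turn and 1.54 Å after the turn.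

I watch the ends of the bond pass each other. The side of O7 is held by H4 before the turn and by C3 after the turn. At the saddle point the torsion O7-C6-N4-H4 comes to 70°; it is about 0° before the turn and about -175° after the turn. The torsion O7-C6-N4-C3 is about 175° before the turn, -61° at the saddle point and about -5° after the turn. At the transition state H4 and C3 straddle the carbonyl plane and lean toward O7.

The neighbours tell the rest. The group joined through C1-C6 turns as well. Before the turn the torsion angle C5-C1-C6-O7 is about -10°, at the saddle point -124°, after the turn about 15°. The group joined through N4-C3 turns as well. The departure from flat about N4-C3 is about 75° before the turn, about 30° at the saddle point and about 5° after the turn. I stop at a limit of this path. Just one of the two ways over the top was followed.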